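Reading the drawn structures first. The dipole of the vinyl member is `C=C/[CH:7]=[N+:4](/[CH2-:3])C`: a methylene end C3, then N4 carrying a methyl group, then C7 carrying the vinyl group. In the acetyl member, `[CH2-:3]/[N+:4](C)=[CH:7]/C(C)=O`, the chain repeats and C7 carries an acetyl group. Both members share the partner `[CH2:6]=[CH:1]CC#N`, with its terminal alkene C1-C6 and a cyano group one methylene away from C1. C7-C1 and C3-C6 form, C1-C6 and N4-C7 drop to single bonds, and a ring of five atoms closes. So the one change sits directly on a reacting atom: C7 gains a bond, and the group it carries is what differs.

From the structures the forecaster judged the alkene to be essentially unactivated. It reasoned that the barrier would depend on how nucleophilic the dipole would be and on how much the group on C7 would stabilize the free ylide. The forecaster expected the acetyl group to pull negative charge into its oxygen, to stabilize the separated dipole and to lower its donor orbital. The forecaster thought the vinyl group would delocalize charge only mildly and would raise the donor orbital. The forecaster concluded that the vinyl member would have the lower barrier, and it guessed a size for the gap.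

Energies are given in electronic energy at ωB97M-V/def2-TZVP//B3LYP-D3(BJ)/def2-SVP in the gas phase, unless something else is named, and a barrier is counted from the separated molecules. The blind forecast that the vinyl member would have the lower barrier holds: the barrier in electronic energy above the separated molecules at ωB97M-V/def2-TZVP//B3LYP-D3(BJ)/def2-SVP in the gas phase for the acetyl member, 1.2 kcal/mol, is higher than that for the vinyl member, -4.1 kcal/mol. On the size of the difference, the blind forecast of 2.5 kcal/mol for the gap by which the vinyl member would lie below the other, both barriers taken in electronic energy above the separated molecules at ωB97M-V/def2-TZVP//B3LYP-D3(BJ)/def2-SVP in the gas phase, came out 2.8 kcal/mol too small. In the calculation, going from acetyl to vinyl on C7, the barrier in electronic energy above the separated molecules at ωB97M-V/def2-TZVP//B3LYP-D3(BJ)/def2-SVP in the gas phase of the vinyl member lies 5.3 kcal/mol below that of the acetyl member.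

Now the two transition states, bond by bond. The bond orders are of Wiberg's kind, in the IAO basis and the charges are IAO charges, at B3LYP-D3(BJ)/def2-SVP. Overall, the transition state is early in both members. The varied group stands on C7, the carbon of the new bond C7-C1. The two members are about the same in the C7-C1 distance, the charge on C1 and the charge on C6, all at the transition state. The other new bond, C3-C6, closes at the methylene end of the dipole. C3-C6 at the transition state of the acetyl member, 2.23 Å, is shorter than that bond at the transition state of the vinyl member, 2.36 Å. Within the acetyl member, C7-C1 at the transition state of the acetyl member, 2.52 Å, is longer than C3-C6, 2.23 Å. Within the vinyl member, C3-C6 at the transition state of the vinyl member, 2.36 Å, is shorter than C7-C1, 2.55 Å.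

Next, the charges on the two ends of the dipole. At the substituted carbon, the charge on C7 at the transition state of the acetyl member, -0.18 e, is more negative than that at the transition state of the vinyl member, -0.12 e. At the methylene carbon, the charge on C3 at the transition state of the vinyl member, -0.25 e, is more negative than that at the transition state of the acetyl member, -0.19 e. With the ring closed, the reaction energy in electronic energy between the separate, relaxed molecules of the two sides at ωB97M-V/def2-TZVP//B3LYP-D3(BJ)/def2-SVP in the gas phase for the vinyl member, -72.2 kcal/mol, is lower than that for the acetyl member, -63.1 kcal/mol.

And the C3-C6 distance at the transition state, does it go along with the barrier in this pair?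

In this pair the lower barrier in electronic energy above the separated molecules at ωB97M-V/def2-TZVP//B3LYP-D3(BJ)/def2-SVP in the gas phase goes with the longer C3-C6 distance at the transition state.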